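`O[C@@H]1C[C@@H:4]1[OH:1]`

A: The ring to watch has four atoms at the saddle point, C4, O1, H1 and H4, and it belongs to this step: `O[C@@H]1C[C@@H:4]1[OH:1]>>[H][H].O[C@@H]1C[C:4]1=[O:1]`.

B: Read the structures for me. What does the reactant carry?

A: A three-membered carbon ring with a hydroxyl group on each of two ring carbons and a methylene as the third. C4 bears H4 and O1, and O1 bears H1.

B: And the other side?

A: C4 has become a ring carbonyl carbon, and the two hydrogens have left as one molecule. The second hydroxyl group and the methylene stand as drawn in the reactant, and the three-membered ring stays closed.

B: Then name the bonds that change.

A: C4-H4 breaks. O1-H1 breaks. H1-H4 forms. O1-C4 rises to a double bond.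

B: Where was the geometry found?

A: At B3LYP-D3(BJ)/def2-SVP. The saddle point and the minima on both sides were optimised at that level, and every other level is a single point on those geometries.

B: So two things are open. How high is this saddle point above the reactant end, and how far does that number differ from level to level?

A: For the energies of this step, barriers are counted from the minimum at the reactant end of the path; unless something else is named they are given in electronic energy, in the gas phase, at B3LYP-D3(BJ)/def2-SVP.

B: Shifts before barriers, then. Which level do you take up to begin with?

A: The one that keeps the basis set of the geometry's own level.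

B: What does going there do?

A: Going from B3LYP-D3(BJ)/def2-SVP to B3LYP/def2-SVP//B3LYP-D3(BJ)/def2-SVP, in electronic energy in the gas phase, moves the barrier, counted from the minimum at the reactant end of the path, by 0.2 kcal/mol, which counts as about the same.

B: And the next one?

A: Going from B3LYP-D3(BJ)/def2-SVP to M06-2X/def2-TZVP//B3LYP-D3(BJ)/def2-SVP, in electronic energy in the gas phase, raises the barrier, counted from the minimum at the reactant end of the path, by 3.8 kcal/mol.

B: And the remaining one?

A: Going from B3LYP-D3(BJ)/def2-SVP to ωB97M-V/def2-TZVP//B3LYP-D3(BJ)/def2-SVP, in electronic energy in the gas phase, raises the barrier, counted from the minimum at the reactant end of the path, by 2.1 kcal/mol.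

B: Now the barriers themselves, in the same order, beginning from the geometry's own level.

A: The loss of the two hydrogens has a barrier of 93.8 kcal/mol in electronic energy above the minimum at the reactant end of the path at B3LYP-D3(BJ)/def2-SVP in the gas phase. Next comes a barrier of 94.1 kcal/mol in electronic energy above the minimum at the reactant end of the path at B3LYP/def2-SVP//B3LYP-D3(BJ)/def2-SVP in the gas phase. The calculation then places the step at a barrier of 97.6 kcal/mol in electronic energy above the minimum at the reactant end of the path at M06-2X/def2-TZVP//B3LYP-D3(BJ)/def2-SVP in the gas phase. The last entry in this order is a barrier of 96.0 kcal/mol in electronic energy above the minimum at the reactant end of the path at ωB97M-V/def2-TZVP//B3LYP-D3(BJ)/def2-SVP in the gas phase.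

B: What separates the two ends of the path, going through the levels once again?

A: The step starts from a reaction energy of 35.8 kcal/mol in electronic energy between the minima at the two ends of the path at B3LYP-D3(BJ)/def2-SVP in the gas phase. Next stands a reaction energy of 35.2 kcal/mol in electronic energy between the minima at the two ends of the path at B3LYP/def2-SVP//B3LYP-D3(BJ)/def2-SVP in the gas phase. Then comes a reaction energy of 39.0 kcal/mol in electronic energy between the minima at the two ends of the path at M06-2X/def2-TZVP//B3LYP-D3(BJ)/def2-SVP in the gas phase. The series closes with a reaction energy of 37.4 kcal/mol in electronic energy between the minima at the two ends of the path at ωB97M-V/def2-TZVP//B3LYP-D3(BJ)/def2-SVP in the gas phase.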